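Read the groups off the drawing: `C[C@]12[C@@H](C(=CC[C@H]2C(C)(C)CCC1)C=O)/[CH:6]=[N:10]/c1ccc(F)cc1.[N:7]1(/[CH:3]=[CH:9]\C)[C@H]([C:5]([OH:8])=O)CCC1>>[C@H]1(CCC/[N+:7]1=[CH:3]\[C@@H:9]([C@@H:6]([C@H]1[C@@]2(C)CCCC([C@@H]2CC=C1C=O)(C)C)[NH:10]c1ccc(F)cc1)C)[C:5]([O-:8])=O`. C6 is the imine carbon. It bears one hydrogen and one ring carbon of the substrate, and that ring carbon has as a neighbour an alkene carbon carrying the aldehyde group. N10, the other imine atom, bears a para-fluorophenyl group. On the propanal proline enamine, C9 bears a methyl group and C3 is bonded to N7, the nitrogen of the proline ring. The ring carbon next to N7 carries the acid group, with C5 as its carbonyl carbon and O8 as the oxygen that holds H8.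

The drawing shows an addition of a proline enamine to an imine.

Two bonds form, C6-C9 and N10-H8, and one breaks, H8-O8. C3-C9 becomes single, N7-C3 rises to a double bond, and C6-N10 drops to a single bond. The product as drawn has a positive charge on N7 and a negative charge on O8.

How close are C6 and C9 at the transition state? Does H8 sit nearer O8 or N10 there? And what has become of the drawn double bonds? In what comes next, GFN2-xTB yielded the bond orders, of Wiberg's kind.

The acid group in the reactant has H8-O8 at 0.97 Å at the start of the path. The saddle point shows C6-C9 measuring 2.29 Å and N10-H8 at 1.05 Å and H8-O8 at 1.68 Å at the saddle point. The product has C6-C9 at 1.58 Å at the product end of the path and an N10-H8 distance of 1.02 Å in the path's last minimum.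

For the bonds that form and break, the transition state has a bond order of 0.29 for C6-C9 at the saddle point, a bond order of 0.80 for N10-H8 and a bond order of 0.08 for H8-O8. The imine bond and the enamine double bond show a bond order of 1.41 for C6-N10 and a bond order of 1.45 for C3-C9. Around the proline nitrogen and the acid group, the same structure has a bond order of 1.37 for N7-C3 and a bond order of 1.42 for O8-C5.

How high is this saddle point? The origin of geometries and energies is a neural network potential, OrbMol v2. Turning to energy, numbers mean gas-phase electronic energy, measured from the two partners' complex, where nothing else is named. The computation shows a barrier of 18.9 kcal/mol. For the step as a whole, there is a 2.0 kcal/mol reaction energy, between the path's two minima. The path was followed from a single initial conformer. The potential mimics ωB97M-V with def2-TZVPD. To agree with DFT on steps of this kind, the energy of the saddle point was lowered by three tenths of a kcal/mol.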